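`O=[N+]([O-])/[CH:3]=[CH:8]/[CH:9]=[CH2:6].COC(=O)C[CH:7]=[O:2]`

Start with what sits on the reacting atoms. C3 carries the nitro group and ends a chain of four carbons, C3, C8, C9 and C6, and C6 is a bare methylene end. In the other molecule C7 is the aldehyde carbon, double-bonded to O2, and a methylene carbon links C7 to the methyl ester group. Here is the step as drawn: `O=[N+]([O-])/[CH:3]=[CH:8]/[CH:9]=[CH2:6].COC(=O)C[CH:7]=[O:2]>>COC(=O)C[C@@H:7]1[C@H:3]([N+](=O)[O-])[CH:8]=[CH:9][CH2:6][O:2]1`. The step drawn here, read from left to right, is a hetero-Diels-Alder reaction of a diene with a heterodienophile.

Which bonds must change? C3-C7 forms and C6-O2 forms, so a ring of six atoms closes. C8-C9 rises to a double bond, while C3-C8, C9-C6 and C7-O2 each drop to a single bond. The transition state is endo, and the reacting atoms form a ring of six.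

How high should the barrier be? The forecaster reasoned that the aldehyde carbonyl would be a poor partner with nothing to activate it. It expected a barrier above that of an all-carbon cycloaddition. And the energy of the whole step? The forecaster reasoned that a carbon-oxygen double bond would be traded for two new single bonds. It expected the step to run downhill, with less gain than an all-carbon cycloaddition because a strong carbonyl double bond would be sacrificed. It thought the nitro group would lose conjugation with the diene.

Time for the calculation. Unless something else is named, barriers are counted from the separated molecules and given in electronic energy, in the gas phase, at ωB97M-V/def2-TZVP//B3LYP-D3(BJ)/def2-SVP. The calculation gives a barrier of 22.6 kcal/mol above the separated molecules, in electronic energy at ωB97M-V/def2-TZVP//B3LYP-D3(BJ)/def2-SVP in the gas phase. The blind forecast of 25.0 kcal/mol for the barrier in electronic energy above the separated molecules at ωB97M-V/def2-TZVP//B3LYP-D3(BJ)/def2-SVP in the gas phase came out 2.4 kcal/mol too high.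

Where else can you start counting? The two partners also form a complex, and that gives you a second zero. From there you get a barrier of 26.9 kcal/mol above the complex of the two partners, in electronic energy at ωB97M-V/def2-TZVP//B3LYP-D3(BJ)/def2-SVP in the gas phase. You can compare the two zeros directly as well: counted from the complex of the two partners the barrier in electronic energy at B3LYP-D3(BJ)/def2-SVP in the gas phase is 7.3 kcal/mol higher than counted from the separated molecules. The depth of the complex is no sharp number here: in a double-zeta basis close partners borrow each other's basis functions, and that lowers both the complex and the transition state by a few kcal/mol against the separated molecules.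

Now keep the structures and change the level of theory. One set of structures, the saddle point and the minima on both sides as optimised at B3LYP-D3(BJ)/def2-SVP, gives a barrier in electronic energy above the separated molecules in the gas phase of 16.0 kcal/mol at B3LYP-D3(BJ)/def2-SVP, 14.4 kcal/mol at PBE0-D3(BJ)/def2-SVP, 23.4 kcal/mol at ωB97X-D/6-311+G(d,p) and 22.6 kcal/mol at ωB97M-V/def2-TZVP. What does that look like as a shift? Take two of those levels in turn. With B3LYP-D3(BJ)/def2-SVP as the reference, PBE0-D3(BJ)/def2-SVP//B3LYP-D3(BJ)/def2-SVP gives a barrier, counted from the separated molecules, that is 1.6 kcal/mol lower, in electronic energy in the gas phase. With B3LYP-D3(BJ)/def2-SVP as the reference, ωB97X-D/6-311+G(d,p)//B3LYP-D3(BJ)/def2-SVP gives a barrier, counted from the separated molecules, that is 7.4 kcal/mol higher, in electronic energy in the gas phase.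

Where does the step lead? The path shows a -12.6 kcal/mol reaction energy between the minima at the two ends of the path, in electronic energy at B3LYP-D3(BJ)/def2-SVP in the gas phase. It also shows a -16.0 kcal/mol reaction energy between the minima at the two ends of the path, in electronic energy at ωB97M-V/def2-TZVP//B3LYP-D3(BJ)/def2-SVP in the gas phase. Last comes a -29.9 kcal/mol reaction energy between the separate, relaxed molecules of the two sides, in electronic energy at ωB97M-V/def2-TZVP//B3LYP-D3(BJ)/def2-SVP in the gas phase. The blind forecast of -22.0 kcal/mol for the reaction energy in electronic energy between the separate, relaxed molecules of the two sides at ωB97M-V/def2-TZVP//B3LYP-D3(BJ)/def2-SVP in the gas phase came out 7.9 kcal/mol too high.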